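In `CC/[CH:3]=[N+:9](/C)[O-:8].C[C:2]([N+](=O)[O-])=[CH2:6]>>CC[C@H:3]1[N:9](C)[O:8][C@:2](C)([N+](=O)[O-])[CH2:6]1`, which bonds have to be made and which broken? The step drawn here, read from left to right, is a 1,3-dipolar cycloaddition of a nitrone to an alkene.

Two bonds form, C3-C6 and O8-C2. No bond breaks outright. The C3-N9 bond drops to a single bond, and the C6-C2 bond drops to a single bond.

What are the two molecules on the left? In the nitrone, C3 carries one hydrogen and an ethyl group and is doubly bonded to N9. N9 carries a methyl group and a formal positive charge, and it is bonded to O8, which has a formal negative charge. The alkene has a methylene end, C6, and its other carbon, C2, bears a methyl group and a nitro group.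

What stands on the right? One molecule, built on a saturated five-membered ring with the atoms C3, N9, O8, C2 and C6 in that sequence. The formal charges on N9 and O8 are gone.

What does the drawing say of the new stereocentres? There are two of them, C3 and C2, each with its configuration drawn. C3 has a hydrogen. C2 has none, and its four neighbours are O8, C6, the methyl carbon and the nitrogen of the nitro group.

Each reaction energy is taken between the separate, relaxed molecules of the two sides; one set of geometries, optimised at B3LYP-D3(BJ)/def2-SVP, serves both levels; electronic energies in the gas phase are used throughout.

From B3LYP/def2-SVP to B3LYP-D3(BJ)/def2-SVP this step's reaction energy goes from -27.0 kcal/mol to -34.5 kcal/mol; the shift is -7.5 kcal/mol.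

Within the class, over 482 counted steps, the shift has a median of -7.4 kcal/mol, eight of ten from -9.0 kcal/mol to -6.1 kcal/mol; this step, one of those counted, lies inside that span.

With a further step of this class in hand, its reaction energy at B3LYP/def2-SVP less 7.4 kcal/mol stands for the one at B3LYP-D3(BJ)/def2-SVP; the margin is 1.6 kcal/mol (how far the span above reaches from its median); such a margin covers the move from one level to the other and says nothing of the error left at the second.

Applied to this step, the rule turns -27.0 kcal/mol into -34.4 kcal/mol (less 7.4 kcal/mol), where B3LYP-D3(BJ)/def2-SVP gives -34.5 kcal/mol, 0.1 kcal/mol away, inside the margin.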